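In `CSc1ccc([N:3]=[N+:9]=[N-:6])cc1.N#C[C:7](C#N)=[CH2:2]>>CSc1ccc([N:3]2[N:9]=[N:6][C:7](C#N)(C#N)[CH2:2]2)cc1` a 4-(methylthio)phenyl group sits on N3 of the azide `CSc1ccc(N=[N+]=[N-])cc1`, two cyano groups sit on C7 of the alkene `[CH2:2]=[C:7](C#N)C#N`, and C2 is a methylene end. The second reaction, `N#CC[N:3]=[N+:9]=[N-:6].N#C[C:7](C#N)=[CH2:2]>>N#CC[N:3]1[N:9]=[N:6][C:7](C#N)(C#N)[CH2:2]1`, keeps this alkene and puts a cyanomethyl group on N3 in place of the ring. The varied group is thus attached directly to a reacting atom. N3 takes up a new bond to C2, N6 closes onto C7, and C2-C7 and N3-N9 each drop to a single bond. Five atoms, N3, N9, N6, C7 and C2, make up the ring of the product.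

The forecaster reasoned that the two cyano groups would make the alkene strongly electron-poor and that the azide would push density into it. It reasoned that the sulfur para to the attachment point would raise the donor orbital of the azide and would delocalize positive charge developing on N3. In the forecaster's view the cyano group one carbon away from N3 would pull density from that atom and would lower the donor orbital. The forecaster concluded that both effects would point the same way and that the 4-(methylthio)phenyl member would have the lower barrier. The forecaster guessed a definite size for the gap too.

Unless the sentence names something else, read every energy as electronic energy at ωB97M-V/def2-TZVP on geometries from B3LYP-D3(BJ)/def2-SVP in the gas phase and every barrier as measured from the separated molecules. On the order of the two members, the blind forecast that the 4-(methylthio)phenyl member would have the lower barrier holds: the barrier in electronic energy above the separated molecules at ωB97M-V/def2-TZVP//B3LYP-D3(BJ)/def2-SVP in the gas phase for the cyanomethyl member, 16.1 kcal/mol, is higher than that for the 4-(methylthio)phenyl member, 14.5 kcal/mol. The blind forecast of 4.0 kcal/mol for the gap by which the 4-(methylthio)phenyl member would lie below the other, both barriers taken in electronic energy above the separated molecules at ωB97M-V/def2-TZVP//B3LYP-D3(BJ)/def2-SVP in the gas phase, came out 2.4 kcal/mol too large. In the calculation, the barrier in electronic energy above the separated molecules at ωB97M-V/def2-TZVP//B3LYP-D3(BJ)/def2-SVP in the gas phase of the 4-(methylthio)phenyl member lies 1.6 kcal/mol below that of the cyanomethyl member.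

Attention now moves to the transition states. By bond order is meant the Wiberg bond order in the IAO basis, at B3LYP-D3(BJ)/def2-SVP. The bond to ask about is N3-C2, which forms on the atom that carries the changed group; the other new bond is N6-C7, at the terminal nitrogen. The two members are about the same in the mean share of their change in bond order that the two forming bonds have made, the share of its change in bond order that N3-C2 has made, the share of its change in bond order that N6-C7 has made and the synchronicity, all at the transition state. Within the aryl azide, at the transition state of the 4-(methylthio)phenyl member, N6-C7 is less advanced than N3-C2. Placed along the path, the transition state is early in both members. At the end of the step the ring is closed, and the reaction energy in electronic energy between the separate, relaxed molecules of the two sides at ωB97M-V/def2-TZVP//B3LYP-D3(BJ)/def2-SVP in the gas phase for the cyanomethyl member, -22.1 kcal/mol, is lower than that for the 4-(methylthio)phenyl member, -20.7 kcal/mol. The barrier in electronic energy above the separated molecules at B3LYP-D3(BJ)/def2-SVP in the gas phase for the cyanomethyl member, 10.5 kcal/mol, and that for the 4-(methylthio)phenyl member, 9.8 kcal/mol, are about the same.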